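`C[C:5]1([C:4](=O)O)C[CH:9]=[N:3][NH:8]1`

Student: How high is the barrier for moving the carboxyl group across this ring, and how does the answer depend on the level chosen?

Tutor: Begin with the ring of four atoms in which the bonds change at the saddle point. The carboxyl carbon C4 belongs to it, and so do C5, which it leaves, and C9, where it arrives. Now read the drawn structures. The reactant is `C[C:5]1([C:4](=O)O)C[CH:9]=[N:3][NH:8]1`, a ring of five atoms in which C5 carries a methyl group, the carboxyl group and the nitrogen N8. On the other side of a methylene group stands C9, drawn with a double bond to N3. The product is `C[C-:5]1C[C@@H:9]([C:4](=O)O)[N:3]=[NH+:8]1`. In it the carboxyl group stands on C9, C5 bears a formal negative charge and N8 a formal positive one. Two bonds are exchanged in this single step: C5-C4 breaks and C4-C9 forms. Next to the new bond, C9-N3 drops to a single bond, and beyond it N3-N8 rises to a double bond.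

That is what the structures tell. They leave open what you asked. How high is the climb to this saddle point? How does the product minimum lie against the reactant minimum? And how does each number move when another level is applied to the same optimised structures?

A convention comes before any energy: what follows is electronic energy at B3LYP-D3(BJ)/def2-SVP in the gas phase wherever nothing else is named, with each barrier counted from the minimum at the reactant end of the path. At the geometry's own level the climb comes out as a barrier of 51.2 kcal/mol in electronic energy above the minimum at the reactant end of the path at B3LYP-D3(BJ)/def2-SVP in the gas phase. For the two ends of the path the calculation finds a 23.0 kcal/mol reaction energy in electronic energy between the minima at the two ends of the path at B3LYP-D3(BJ)/def2-SVP in the gas phase.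

Now go through the other levels, one after another. The result of the nearest one is a barrier of 51.0 kcal/mol in electronic energy above the minimum at the reactant end of the path at B3LYP/def2-SVP//B3LYP-D3(BJ)/def2-SVP in the gas phase. Set side by side, at B3LYP-D3(BJ)/def2-SVP, in electronic energy, the D3(BJ) dispersion term moves the barrier, counted from the minimum at the reactant end of the path, by 0.1 kcal/mol, which counts as about the same. The reaction energy here is a 21.7 kcal/mol reaction energy in electronic energy between the minima at the two ends of the path at B3LYP/def2-SVP//B3LYP-D3(BJ)/def2-SVP in the gas phase.

The next level in line yields a barrier of 53.3 kcal/mol in electronic energy above the minimum at the reactant end of the path at M06-2X/def2-TZVP//B3LYP-D3(BJ)/def2-SVP in the gas phase. Stated as a shift, set against B3LYP-D3(BJ)/def2-SVP, M06-2X/def2-TZVP//B3LYP-D3(BJ)/def2-SVP raises the barrier, counted from the minimum at the reactant end of the path, by 2.1 kcal/mol, both in electronic energy in the gas phase. With it goes a 26.0 kcal/mol reaction energy in electronic energy between the minima at the two ends of the path at M06-2X/def2-TZVP//B3LYP-D3(BJ)/def2-SVP in the gas phase.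

One level remains, and its single points give a barrier of 53.6 kcal/mol in electronic energy above the minimum at the reactant end of the path at ωB97M-V/def2-TZVP//B3LYP-D3(BJ)/def2-SVP in the gas phase. Between the two minima it puts a 27.0 kcal/mol reaction energy in electronic energy between the minima at the two ends of the path at ωB97M-V/def2-TZVP//B3LYP-D3(BJ)/def2-SVP in the gas phase. For the barrier, set against B3LYP-D3(BJ)/def2-SVP, ωB97M-V/def2-TZVP//B3LYP-D3(BJ)/def2-SVP raises the barrier, counted from the minimum at the reactant end of the path, by 2.4 kcal/mol, both in electronic energy in the gas phase.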